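Which groups sit on the reacting atoms of this step? The step is drawn as `CC(=O)[N-:9][N+:7](C)=[CH2:3].C/[CH:2]=[CH:6]/C=O>>CC(=O)[N:9]1[N:7](C)[CH2:3][C@H:2](C)[C@H:6]1C=O`.

As drawn, from left to right, this step is a 1,3-dipolar cycloaddition of an azomethine imine to an alkene.

The dipole is `CC(=O)[N-:9][N+:7](C)=[CH2:3]`. N9 carries the negative formal charge and an acetyl group; N7, next to it, carries the positive formal charge and a methyl group; C3, doubly bonded to N7, is a methylene end. The alkene is `C/[CH:2]=[CH:6]/C=O`. C2 bears a methyl group and C6 a formyl group, and these two groups are drawn trans across the C2-C6 double bond.

Which bonds are new on the product side? Two bonds form: C3-C2 joins the methylene end to the methyl-bearing carbon, and N9-C6 joins the acetyl-bearing nitrogen to the formyl-bearing carbon.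

What is gone from the reactant side? C3-N7 drops to a single bond, and C2-C6 drops to a single bond as well. The formal charges on N9 and N7 are gone too.

What stands on the product side? Two molecules have become one, `CC(=O)[N:9]1[N:7](C)[CH2:3][C@H:2](C)[C@H:6]1C=O`, with a five-membered ring of two nitrogens and three carbons. C2 and C6 are stereocentres there, each drawn with a defined configuration.

Everything here is at B3LYP-D3(BJ)/def2-SVP in the gas phase, the geometries and harmonic frequencies too; in this class two molecules become one; both reaction energies are taken between the separate, relaxed molecules of the two sides, the reactant side's energy being taken off the product side's. For this step the calculation gives a reaction energy of -43.8 kcal/mol in electronic energy and of -39.3 kcal/mol with zero-point energy: its correction is +4.5 kcal/mol. Every vibration keeps some energy even at absolute zero, its zero-point energy; where two molecules join, part of their translation and rotation turns into new vibrations, which add to the product side's zero-point energy. Class aside, over 22,029 computed steps in which two molecules become one, none larger than 28 non-hydrogen atoms, the median correction is +4.5 kcal/mol, four in five from +3.4 kcal/mol to +5.6 kcal/mol; a step of an unknown class can go by this: add 4.5 kcal/mol to its electronic reaction energy, give or take 1.1 kcal/mol. That margin comes from the classes counted, most of them cycloadditions, and holds less often outside them. In this one class 238 steps are counted: median correction +4.7 kcal/mol, four fifths of them between +4.3 kcal/mol and +5.1 kcal/mol; this step lies inside that range. For a further step of the class: add 4.7 kcal/mol to its electronic reaction energy to obtain the one with zero-point energy; margin 0.4 kcal/mol (how far that range reaches from its median); neither margin says how accurate a reaction energy is at this level: each measures the spread of the correction. For this step the coarser estimate, -39.3 kcal/mol, meets the computed value to the tenth. With the class's median instead, -43.8 kcal/mol plus 4.7 kcal/mol makes -39.1 kcal/mol, 0.2 kcal/mol away from the computed -39.3 kcal/mol, inside the class's margin of 0.4 kcal/mol; the nearer estimate is the coarser one.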